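`C[C:2](C)=[N+:3](C1CC1)[BH3-:4]`

The two reactions differ in one group, the substituent on N3: a cyclopropyl ring in `[BH3-:4][N+:3](=[C:2](C)C)C1CC1` and a 4-bromophenyl ring in `[BH3-:4][N+:3](=[C:2](C)C)c1ccc(Br)cc1`. Everything else in the two reactants is alike: N3 is double-bonded to C2, which carries two methyl groups, and N3 also holds a boron atom, B4, with its three hydrogens. The step is drawn as `C[C:2](C)=[N+:3](C1CC1)[BH3-:4]>>C[CH:2](C)[N:3](C1CC1)[BH2:4]` for the cyclopropyl member and as `C[C:2](C)=[N+:3](c1ccc(Br)cc1)[BH3-:4]>>C[CH:2](C)[N:3](c1ccc(Br)cc1)[BH2:4]` for the 4-bromophenyl member. H4 moves from B4 to C2: B4-H4 breaks and H4-C2 forms. C2-N3 drops to a single bond. The varied group stands on N3, directly next to C2 and to B4, the two atoms that gain and lose a bond to H4.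

Two questions are open. How high is the barrier with each group? And what does the group on N3 do to the transition state, bond by bond? What follows is electronic energy at ωB97M-V/def2-TZVP on geometries from B3LYP-D3(BJ)/def2-SVP in the gas phase, with each barrier counted from the reactant at its lowest located minimum, wherever nothing else is named. With these two groups on N3, from the cyclopropyl member to the 4-bromophenyl member the barrier in electronic energy above the reactant at its lowest located minimum at ωB97M-V/def2-TZVP//B3LYP-D3(BJ)/def2-SVP in the gas phase goes up by 1.6 kcal/mol, from 23.8 kcal/mol to 25.4 kcal/mol. Read at the geometries' own level, the barrier in electronic energy above the reactant at its lowest located minimum at B3LYP-D3(BJ)/def2-SVP in the gas phase for the cyclopropyl member, 25.4 kcal/mol, and that for the 4-bromophenyl member, 25.3 kcal/mol, are about the same.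

Now the two saddle points. By bond order is meant the Wiberg bond order in the IAO basis, at B3LYP-D3(BJ)/def2-SVP. The transition state is early in both members. C2 is the reacting atom bonded to N3, and the bond forming there is the one to inspect next. How far does H4 stand from C2 in each member? In the calculation, H4-C2 at the transition state of the cyclopropyl member, 1.90 Å, is shorter than that bond at the transition state of the 4-bromophenyl member, 1.96 Å. Then comes the bond that breaks at B4, the other neighbour of N3, along with the progress and evenness of the change. Across the pair, the two members are about the same in the B4-H4 distance, the mean share of their change in bond order that the two forming and breaking bonds have made and the synchronicity, all at the transition state. The path ends at the product, `[BH2:4][N:3]([CH:2](C)C)C1CC1` for the cyclopropyl member and `[BH2:4][N:3](c1ccc(Br)cc1)[CH:2](C)C` for the 4-bromophenyl member. For these two products, the reaction energy in electronic energy between the reactant and the product, each at its lowest located minimum at ωB97M-V/def2-TZVP//B3LYP-D3(BJ)/def2-SVP in the gas phase for the cyclopropyl member, -24.0 kcal/mol, and that for the 4-bromophenyl member, -24.6 kcal/mol, are about the same. And the H4-C2 distance at the transition state beside the barrier? In this pair the lower barrier in electronic energy above the reactant at its lowest located minimum at ωB97M-V/def2-TZVP//B3LYP-D3(BJ)/def2-SVP in the gas phase goes with the shorter H4-C2 distance at the transition state.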